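`C[N:2]=[N+:7]=[N-:3].NC(=O)[CH:8]=[CH2:5]>>C[N:2]1[N:7]=[N:3][C@H:8](C(N)=O)[CH2:5]1`

`C=C[N:2]=[N+:7]=[N-:3].NC(=O)[CH:8]=[CH2:5]>>C=C[N:2]1[N:7]=[N:3][C@H:8](C(N)=O)[CH2:5]1`

The two reactions shown share their class: either one, taken from left to right as drawn, is a 1,3-dipolar cycloaddition of an azide to an alkene.

Same in both: the alkene on the left-hand side, with its double bond C5-C8, the amide group on C8 and a bare methylene end at C5. Its partner on the left is an azide, a chain of three nitrogens N2, N7, N3, drawn with N2 double-bonded to N7, N7 double-bonded to N3, a formal plus on N7 and a formal minus on N3. So each left-hand side is two separate molecules. Each right-hand side is one molecule: a ring of five atoms, N2, N7, N3, C8, C5, with no formal charges. Two bonds form, the same two in the methyl member and the vinyl member: N2-C5 and N3-C8. N2-N7 drops to a single bond, and C5-C8 drops to a single bond. The one group that is changed stands on N2: methyl in the methyl member, vinyl in the vinyl member. On the left-hand side it is on the end nitrogen of the azide chain. On the right-hand side N2 holds it along with the new bond to C5 and the single bond to N7. Either way the group sits directly on an atom whose bonds change.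

For both members the reaction energy is taken between the separate, relaxed molecules of the two sides, right-hand side less left-hand side; two reaction energies within 1.0 kcal/mol of each other are too close to call; otherwise the more negative one is named as the lower; the four numbers rest on the structures optimised at B3LYP-D3(BJ)/def2-SVP, on which the harmonic frequencies are computed at the same level; the reaction energies compared come from the single level B3LYP-D3(BJ)/def2-SVP, for the gas phase; the zero-point-corrected energy of a molecule is its electronic energy together with what its harmonic vibrations hold at absolute zero.

In electronic energy the reaction energy of the methyl member is -31.9 kcal/mol and that of the vinyl member -33.7 kcal/mol: a difference of 1.8 kcal/mol, and the vinyl member lies lower.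

The methyl member's reaction energy in the zero-point-corrected energy amounts to -27.2 kcal/mol, the vinyl member's to -29.2 kcal/mol; the difference comes to 2.0 kcal/mol, and the lower value belongs to the vinyl member.

The difference, the vinyl member's reaction energy less the methyl member's, is itself a reaction energy: that of a formal exchange, the vinyl member's reaction run forwards and the methyl member's run backwards.

From electronic energy to the zero-point-corrected energy, +4.7 kcal/mol is the shift of the methyl member's reaction energy and +4.5 kcal/mol that of the vinyl member's; the difference reads -1.8 kcal/mol in electronic energy and -2.0 kcal/mol in the zero-point-corrected energy and so changes by 0.2 kcal/mol.

From 505 reactions of this class 490 pairs were formed and counted: one reaction energy shifts by 4.1 kcal/mol and a pair's difference by 0.2 kcal/mol (median sizes); in eight pairs out of ten the difference changes by 0.4 kcal/mol at most; for the 350 pairs that can be ranked in electronic energy, the ranking in the zero-point-corrected energy is the same in 336, reversed in none and too close to call in 14; this pair is part of that count.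

Looking ahead to the next pair of this class, take the difference as it stands in electronic energy and use that value in the zero-point-corrected energy: eight pairs out of ten stay within 0.4 kcal/mol; the lower member stays the lower in 336 of 350 pairs that can be ranked; single reaction energies are shifted at least twice as much, 4.1 kcal/mol against 0.2 kcal/mol in the median; agreement between the two settings is counted; the accuracy of the harmonic treatment is a separate matter.

The rule, applied to this pair, misses by 0.2 kcal/mol, within the 0.4 kcal/mol allowed; the vinyl member stays the lower member, in electronic energy and in the zero-point-corrected energy.

How often such an estimate holds was counted on some computed cases of the class; for further cases it may hold less often.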